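In `FC(F)(F)[C:3]#[N+:6][O-:4].C[C@H](Br)[CH:9]=[O:2]>>C[C@H](Br)[C@H:9]1[O:4][N:6]=[C:3](C(F)(F)F)[O:2]1`, the bonds to be made are C3-O2 and O4-C9. The step drawn here, read from left to right, is a 1,3-dipolar cycloaddition of a nitrile oxide to a carbonyl group. The left side holds two molecules. The nitrile oxide carries a trifluoromethyl group on C3, and C3 is triple-bonded to N6; N6 bears a formal positive charge, and the terminal oxygen O4 bears a formal negative charge. The other molecule is an aldehyde with a chain of three carbons: its carbonyl carbon C9 holds one hydrogen and a double bond to O2, and its remaining bond runs to a stereogenic carbon that bears bromine and a methyl group. The right side holds one molecule without formal charges, built on a ring of five atoms: two carbons, two oxygens and one nitrogen, which read C9, O4, N6, C3, O2 in ring order. No pair of atoms parts completely on the way across the arrow. C3-N6 goes from triple to double as drawn, and O2-C9 drops to a single bond. C9 is a stereocentre on the product side, with its hydrogen, O2, O4 and the bromine-bearing carbon as its four substituents. Each reaction energy is taken between the separate, relaxed molecules of the two sides; only the level of the energy changes: the geometries are those of B3LYP-D3(BJ)/def2-SVP; the comparison is of electronic energies in the gas phase. This step's reaction energy is -42.7 kcal/mol at M06-2X/def2-TZVP and -43.7 kcal/mol at ωB97M-V/def2-TZVP; the shift is -1.0 kcal/mol. For this class (73 counted steps), the shift has a median of -2.1 kcal/mol, eight of ten from -2.7 kcal/mol to -1.2 kcal/mol; this step, one of those counted, lies over that span. As to a further step of the class, its reaction energy at M06-2X/def2-TZVP less 2.1 kcal/mol stands for the one at ωB97M-V/def2-TZVP, give or take 0.9 kcal/mol, as far as that span reaches from the median; what the margin covers is the shift's spread among the counted steps, not the error of either level. Applied to this step, the rule turns -42.7 kcal/mol into -44.8 kcal/mol (less 2.1 kcal/mol), where ωB97M-V/def2-TZVP gives -43.7 kcal/mol; 1.1 kcal/mol apart, outside the margin.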